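`[BH3-:3][NH3+:5].CCC[N:7]=[CH2:4]`

Student: What happens, bond by bond, along the path of this step?

Tutor: Begin with the bonds that have to be made and broken. H5-N7 and H3-C4 are the new bonds; H5-N5 and B3-H3 are the bonds that are lost. So two bonds form and two break, and each of the hydrogens H5 and H3 changes the atom it is bonded to. Here is the reaction as drawn, with the reacting atoms labelled: `[BH3-:3][NH3+:5].CCC[N:7]=[CH2:4]>>[BH2:3][NH2:5].CCC[NH:7][CH3:4]`. As drawn, from left to right, this step is a transfer of two hydrogens from an amine borane to an imine.

Now read the left side atom by atom. In the amine borane, B3 carries H3, N5 carries H5, and B3 and N5 are bonded to each other; B3 bears the formal minus charge and N5 the formal plus. In the imine, C4 is a methylene end joined by a double bond to N7, and N7 also bears a propyl chain. Then read the right side. B3 and N5 are still joined, and both are drawn without a formal charge. The former H5 stands on N7 and the former H3 stands on C4, so each end of the imine double bond has received one hydrogen, and C4-N7 drops to a single bond.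

The drawing alone leaves open the height of the barrier, the place of the transition state on the way, and how these bonds run against one another. For those we turn to the calculation, and two conventions come in here. What follows is electronic energy at B3LYP-D3(BJ)/def2-SVP in the gas phase wherever nothing else is named, with each barrier counted from the complex of the two partners. By bond order is meant the Wiberg bond order in the IAO basis.

Take the four bonds at H5 and H3. 1% into the stretch of the path in which the bonds change, the electronic energy at B3LYP-D3(BJ)/def2-SVP in the gas phase stands at 9.6 kcal/mol above the complex of the two partners; H5-N7 is 1.70 Å long (bond order 0.14), H3-C4 is 2.08 Å long (0.05), H5-N5 is 1.06 Å long (0.76), B3-H3 is 1.23 Å long (0.91).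

Where does the transition state lie? The transition state comes at 40% of the stretch of the path in which the bonds change.

How high is it? The climb comes out as a 17.8 kcal/mol barrier in electronic energy above the complex of the two partners at B3LYP-D3(BJ)/def2-SVP in the gas phase. Beside it stands a 22.4 kcal/mol barrier in electronic energy above the complex of the two partners at ωB97M-V/def2-TZVP//B3LYP-D3(BJ)/def2-SVP in the gas phase.

How far have H5-N7, H3-C4, H5-N5 and B3-H3 come at that point? At the transition state, H5-N7, H3-C4, H5-N5 and B3-H3 are about equally far along.

Is this transition state early or late? Judged by how far the bond changes have come at the transition state, 36% on average (under 40% early, over 60% late), the transition state is early; the per cent of the stretch says where it lies on the way, which is another measure.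

Do H5-N7 and H3-C4 change together, or one after the other? Along the path H5-N7 and H3-C4 change together. The path runs in one stage.

Turn now to N5 and B3, the atoms that hold H5 and H3 on the left side of the reaction. 77% into the stretch of the path in which the bonds change, the electronic energy at B3LYP-D3(BJ)/def2-SVP in the gas phase stands at 8.8 kcal/mol below the complex of the two partners; H5-N7 is 1.02 Å long (bond order 0.84), H3-C4 is 1.13 Å long (0.83), H5-N5 is 1.82 Å long (0.07), B3-H3 is 1.77 Å long (0.11). At 77% of that stretch the path is not yet at its end: the energy there lies 12.5 kcal/mol above the minimum at the product end of the path. Overall the calculation finds a reaction energy of -21.3 kcal/mol in electronic energy between the minima at the two ends of the path at B3LYP-D3(BJ)/def2-SVP in the gas phase.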